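Start with the groups at the reacting atoms, the way you can read them from the drawing: `C[C:6](=[O:1])[O:8][CH2:4][CH2:2]c1ccc(C#N)cc1>>C[C:6]([OH:1])=[O:8].N#Cc1ccc([CH:2]=[CH2:4])cc1`. The step drawn here, read from left to right, is an ester pyrolysis (syn elimination of an acid from a carboxylic or carbonic ester).

What is the reactant? It is an acetate ester of a two-carbon chain that ends in an aryl ring. On the acid side, C6 is the carbonyl carbon: it carries a methyl group, the doubly bonded O1 and the singly bonded O8. O8 is the ester oxygen, and it links C6 to C4. C4 is a methylene carbon, bonded to O8 and to C2. C2 is a methylene carbon as well, and it is the benzylic one: it bears H2, a second hydrogen and a benzene ring. That ring carries a cyano group para to C2. The carbon that holds the oxygen and the carbon that holds the ring are neighbours, and H2 stands on the carbon that holds the ring.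

Which bonds change? Six, counted by their labels. H2-O1 forms. H2-C2 breaks. C4-O8 breaks. C2-C4 rises to a double bond, O8-C6 rises to a double bond, and C6-O1 drops to a single bond. At the saddle point the reacting atoms H2, O1, C6, O8, C4 and C2 form a ring of six atoms.

What is new in the products? Acetic acid now has O1 bearing the former H2, and the cyano-substituted styrene now has C2 bearing one hydrogen and the ring, with C4 as a terminal methylene.

Barriers from the reactant at its lowest located minimum, in electronic energy, in the gas phase, on geometries optimised at B3LYP-D3(BJ)/def2-SVP. From B3LYP-D3(BJ)/def2-SVP to ωB97M-V/def2-TZVP this step's barrier goes from 43.8 kcal/mol to 48.0 kcal/mol: by +4.2 kcal/mol. Eight of ten of the 95 steps of its class computed alike show a move between +3.4 kcal/mol and +6.2 kcal/mol, with a median of +4.6 kcal/mol: this step lies inside that span. A next step of this class computed alike: its barrier at B3LYP-D3(BJ)/def2-SVP plus the class's median, give or take 1.6 kcal/mol, is what to expect at ωB97M-V/def2-TZVP: it held in eight of ten or more of these steps. On this step itself 43.8 kcal/mol with the median added gives 48.4 kcal/mol, 0.4 kcal/mol from the 48.0 kcal/mol at ωB97M-V/def2-TZVP: within that allowance; with nothing added the two barriers lie 4.2 kcal/mol apart; this step is itself among the 95 steps counted.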